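`c1ccc(-c2cccc([C:10]3=[CH:7][C:4](=[O:2])[C:3](=[O:5])[O:6]3)c2)nc1`

Trust the drawing first and nothing else yet. C3 carries its own oxygen O5 and has the ring oxygen O6 on one side and C4 on the other. C4 carries O2 as a ketone oxygen, and its next neighbour is C7, which bears a hydrogen. C10 stands between C7 and O6 and carries a benzene ring, which has a pyridyl group at its meta position. The oxygen-bearing ring of the reactant has five members.

The reaction as drawn is `c1ccc(-c2cccc([C:10]3=[CH:7][C:4](=[O:2])[C:3](=[O:5])[O:6]3)c2)nc1>>c1ccc(-c2cccc([C:10]([CH:7]=[C:4]=[O:2])=[O:6])c2)nc1.[C-:3]#[O+:5]`.

As drawn, from left to right, this step is a loss of carbon monoxide from a furan-2,3-dione to an alpha-oxoketene.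

O6-C3 and C3-C4 break, and C3 leaves with O5. O6-C10 rises to a double bond, C4-C7 rises to a double bond, C3-O5 rises to a triple bond, and C7-C10 drops to a single bond.

What could anyone claim from the structures alone? The forecaster reasoned that carbon monoxide and the conjugated ketene would supply the driving force. It judged that the step would be accessible to heat but not easy. The forecaster argued that O6-C3 would be the weaker and more polarised bond. It expected C3-C4 to go next as C4 turned into the ketene carbon. The forecaster expected one concerted transition state lying midway along the path. It reasoned that the new conjugation would only partly pay for the bond breaking at that point.

Claims need testing. By bond order is meant the Wiberg bond order in the IAO basis. What follows is electronic energy at B3LYP-D3(BJ)/def2-SVP in the gas phase wherever nothing else is named, with each barrier counted from the minimum at the reactant end of the path.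

Where does the transition state stand? The transition state lies at 49% of the stretch of the path in which the bonds change.

How much of O6-C3 and C3-C4 is left at the top? 49% into the stretch of the path in which the bonds change, the electronic energy at B3LYP-D3(BJ)/def2-SVP in the gas phase stands at 28.5 kcal/mol above the minimum at the reactant end of the path; O6-C3 is 2.07 Å long (bond order 0.25), C3-C4 is 2.08 Å long (0.35).

The calculation puts the climb at a 28.5 kcal/mol barrier in electronic energy above the minimum at the reactant end of the path at B3LYP-D3(BJ)/def2-SVP in the gas phase. Beside it stands a 28.3 kcal/mol barrier in electronic energy above the minimum at the reactant end of the path at ωB97M-V/def2-TZVP//B3LYP-D3(BJ)/def2-SVP in the gas phase. On the height, the blind forecast of 34.0 kcal/mol for the barrier in electronic energy above the minimum at the reactant end of the path at B3LYP-D3(BJ)/def2-SVP in the gas phase came out 5.5 kcal/mol too high.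

Which of the two bonds has gone further at the top? At the transition state, O6-C3 is further along than C3-C4.

Do O6-C3 and C3-C4 move in step? O6-C3 reaches half of its change at 27% of the stretch of the path in which the bonds change, and C3-C4 reaches half of its change at 43% of that stretch. As to the sequence, the blind forecast that O6-C3 would change before C3-C4 along the path holds: along the path O6-C3 changes before C3-C4. The forecast that the path would run in one stage holds: along the path the bonds change in one stage. The forecast that the transition state would be central does not hold: judged by how far the bond changes have come, the transition state is late.

Past the top, what remains of O6-C3 and C3-C4? 77% into the stretch of the path in which the bonds change, the electronic energy at B3LYP-D3(BJ)/def2-SVP in the gas phase stands at 25.9 kcal/mol above the minimum at the reactant end of the path; O6-C3 is 2.31 Å long (bond order 0.12), C3-C4 is 2.44 Å long (0.12). The point at 77% of that stretch is not the path's end: its energy stands 6.7 kcal/mol above the minimum at the product end of the path. The calculation finds a reaction energy of 19.2 kcal/mol in electronic energy between the minima at the two ends of the path at B3LYP-D3(BJ)/def2-SVP in the gas phase.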